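Question: in the reaction `C[O:2][C:8](C)(N)[CH:7](C)[OH:6]>>C[O:2][CH:7](C)[C:8](C)(N)[OH:6]`, which has come furthest at the transition state among the bonds that form or break, for instance the bond between the methoxy oxygen and the carbon that also bears the amino group?

Answer: The reactant is a short carbon chain in which one carbon bears a methoxy group, an amino group and a methyl group, and its neighbour bears a hydroxyl group and a methyl group. The two oxygen groups change places: C8-O6 and C7-O2 form, C8-O2 and C7-O6 break, and the reacting atoms make a ring of four atoms.

Bond by bond, the Wiberg order (IAO basis, at B3LYP-D3(BJ)/def2-SVP) at the reactant end of the path, then at the transition state, then at the product end: C8-O6 0.03, 0.24, 0.91; C7-O2 0.03, 0.36, 0.96; C8-O2 0.89, 0.13, 0.01; C7-O6 0.97, 0.44, 0.03.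

C8-O2 joins the methoxy oxygen to the carbon with the amino group, and C8-O6 joins the hydroxyl oxygen to that same carbon; among the bonds that form or break the one furthest along at the transition state is C8-O2, which breaks, at 86% of its change in bond order; the one least far along is C8-O6, which forms, at 23%.

A synchronicity of 1 would mean that the bonds that form or break (C8-O6, C7-O2, C8-O2 and C7-O6) have all gone through the same share of their change in bond order at the transition state; it is 0.73.

Again reactant end, transition state, product end of the path: the labelled atoms' IAO charges, at B3LYP-D3(BJ)/def2-SVP, in e: C8 0.31, 0.34, 0.33; O2 -0.43, -0.61, -0.38; C7 0.11, 0.13, 0.10; O6 -0.53, -0.69, -0.57.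

O2 is the oxygen that keeps its methyl group throughout, and O6 is the oxygen that keeps its hydrogen; at the transition state O2 is more negative than at the reactant end of the path, by 0.18 e, and than at the product end, by 0.23 e; at the transition state O6 is more negative than at the reactant end of the path, by 0.16 e, and than at the product end, by 0.12 e.

Taken together, the labelled atoms bear more charge, whatever its sign, at the transition state than at either end of the path.

Added up over the changing bonds that end at one atom, the Wiberg orders at the reactant end of the path, at the transition state and at the product end come to: O2 (C7-O2 and C8-O2): 0.92, 0.49, 0.97, lowest at the transition state; O6 (C8-O6 and C7-O6): 1.00, 0.68, 0.94, lowest at the transition state.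

Where a labelled atom with two or more changing bonds is more negative at the transition state than at either end of the path, the sum of these bonds' orders is lowest at the transition state, by 0.10 or more against both ends, in 95 of every 100 such atoms in the steps computed for this set as this one was, neither lowest nor highest by that much in 5, and highest in 0; O2 belongs to the 95 with the lowest sum at the transition state; O6 belongs to the 95 with the lowest sum at the transition state.

For the exchange of the methoxy and hydroxyl groups between the two neighbouring carbons the calculation gives a barrier of 71.4 kcal/mol in electronic energy above the minimum at the reactant end of the path at ωB97M-V/def2-TZVP//B3LYP-D3(BJ)/def2-SVP in the gas phase.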